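Where on the way from these two molecules to the new ring does the saddle point sit?

Notes to self, starting from the drawing: `c1coc(-[c:4]2nc[cH:1][n:5][n:8]2)c1.Fc1cccc([C:2]#[CH:3])c1>>Fc1cccc(-[c:2]2[cH:1]cn[c:4](-c3ccco3)[cH:3]2)c1.[N:5]#[N:8]`. Partner A is `c1coc(-[c:4]2nc[cH:1][n:5][n:8]2)c1`, which bears C1, C4, N5 and N8, and partner B is `[CH:3]#[C:2]c1cccc(F)c1`, which bears C2 and C3. As drawn, from left to right, this step is a Diels-Alder reaction of a triazine or pyridazine with an alkyne in which dinitrogen leaves in the same kinetic step. From the saddle point the path followed at this level leads down to the aromatic ring and dinitrogen and passes the bicyclic adduct's geometry without stopping at a minimum.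

Reading the structures: partner A has a six-membered ring with three nitrogens. C4 carries the furan ring, and C1, across the ring from it, carries a hydrogen. In partner B, C3 is the alkyne carbon with the hydrogen and C2 carries the fluorophenyl ring. Two bonds form, C4-C3 and C1-C2, so each new bond joins a ring-bearing carbon to a hydrogen-bearing carbon. Two bonds break, C4-N8 and N5-C1. N8 and N5 are bonded to each other, each holds one of the breaking bonds, and the pair leaves as dinitrogen. What remains closes with C2 and C3 into a new six-membered ring with one nitrogen.

Convention for these notes: by bond order is meant the Wiberg bond order in the IAO basis, by charge the IAO charge, at B3LYP-D3(BJ)/def2-SVP. Open questions: does either new bond run ahead of the other? Do the two ring bonds go at one pace? Which partner hands over electrons?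

The optimised structure has 2.11 Å for C4-C3 and 2.16 Å for C1-C2 and 1.40 Å for C4-N8 and 1.38 Å for N5-C1 at the transition state. For scale, the ring bonds have C4-N8 measuring 1.35 Å at the reactant end of the path and N5-C1 measuring 1.33 Å. The new bonds, for their part, have C4-C3 measuring 1.41 Å at the product end of the path and C1-C2 measuring 1.41 Å.

On the new bonds, C4-C3 stands at 28% of its change in bond order at the transition state, and C1-C2 stands at 26% of its change in bond order. On the ring bonds, C4-N8 stands at 16% of its change in bond order, and N5-C1 stands at 15% of its change in bond order. At the transition state, C4-N8 and N5-C1 are about equally far along. On average the four forming and breaking bonds stand at 21% of their change in bond order at the transition state. The transition state is early.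

As for timing, along the path C4-C3 and C1-C2 change together, and along the path C4-N8 and N5-C1 change together. Between the two pairs, along the path C4-N8 lags behind C4-C3, and along the path C1-C2 changes before N5-C1. The path runs in two stages through a single transition state, with no minimum between them.

Which way does charge go? Partner B has given up 0.05 e of charge at the transition state, and partner A has taken up 0.05 e of charge at the transition state. On the orbital side, the gap from the HOMO of partner A to the LUMO of partner B at B3LYP-D3(BJ)/def2-SVP, 5.1 eV, is larger than the gap from the HOMO of partner B to the LUMO of partner A at B3LYP-D3(BJ)/def2-SVP, 4.7 eV.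

Only now the height. What follows is electronic energy at B3LYP-D3(BJ)/def2-TZVP on geometries from B3LYP-D3(BJ)/def2-SVP in the gas phase, with each barrier counted from the complex of the two partners, wherever nothing else is named. This step has a barrier that comes to 32.3 kcal/mol above the complex of the two partners, in electronic energy at B3LYP-D3(BJ)/def2-TZVP//B3LYP-D3(BJ)/def2-SVP in the gas phase. And where does it end? The calculation gives a reaction energy of -91.9 kcal/mol between the minima at the two ends of the path, in electronic energy at B3LYP-D3(BJ)/def2-TZVP//B3LYP-D3(BJ)/def2-SVP in the gas phase.

What does it cost to bend each partner into shape, and what comes back from their contact? The 23.5 kcal/mol of electronic energy to distort partner A, the 14.9 kcal/mol of electronic energy to distort partner B and the electronic interaction energy of -16.0 kcal/mol between them add up to the barrier of 22.4 kcal/mol in electronic energy above the separated molecules at B3LYP-D3(BJ)/def2-SVP in the gas phase. The electronic distortion energy of partner B at B3LYP-D3(BJ)/def2-SVP in the gas phase, 14.9 kcal/mol, is smaller than that of partner A, 23.5 kcal/mol.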